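Which bonds change in the step `O=[S:1]1(=O)[CH2:3][C:5](c2ccccn2)=[C:9](C(F)(F)F)[CH2:2]1>>O=[S:1]=O.FC(F)(F)[C:9]([C:5](c1ccccn1)=[CH2:3])=[CH2:2]`, and what barrier does the calculation give for it?

The step drawn here, read from left to right, is a cheletropic loss of sulfur dioxide from a 3-sulfolene to a diene.

Two bonds break, C3-S1 and C2-S1, and none forms between atoms that stand apart in the reactant. The reactant is a five-membered ring of S1, C3, C5, C9 and C2, in which S1 carries two oxygen atoms, each by a double bond, and is also bonded to the methylene carbons C3 and C2. C5 and C9 are joined by the carbon-carbon double bond of that ring. C5 bears a pyridine ring, attached through the ring carbon next to the pyridine nitrogen, and C9 bears a trifluoromethyl group. C3-S1 and C2-S1 are different bonds as drawn: C3 is attached to the carbon with the pyridine ring, C2 to the carbon with the trifluoromethyl group. The reacting carbons also differ in what they carry: C3 and C2 each hold two hydrogen atoms, while C5 and C9 hold none. S1 leaves with its two oxygen atoms as sulfur dioxide. Along the carbon chain, C3-C5 rises to a double bond, C9-C2 rises to a double bond, and C5-C9 drops to a single bond. The second product is an open-chain diene with its four carbons in the order C3, C5, C9, C2, and C3 and C2 are its terminal methylene carbons.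

Nothing was optimised in a solvent model: the gas-phase geometries are kept, and the energy in such a model is computed on them as they are; one level serves throughout, B3LYP-D3(BJ)/def2-SVP, and the energies are electronic; each barrier stands above the reactant at its lowest located minimum. In the gas phase this step's barrier is 22.5 kcal/mol; in a conductor-like polarizable continuum model of toluene it is 22.9 kcal/mol, a shift of +0.4 kcal/mol with the change of medium. Looking at all 494 counted steps of this class, this change of medium moves the barrier by +0.7 kcal/mol in the median; +0.1 kcal/mol to +1.2 kcal/mol covers eight of ten steps; this step, itself counted, lies within that span. Should a further step of the class come up, the estimate of the barrier in the conductor-like model of toluene is the value in the gas phase plus 0.7 kcal/mol, plus or minus 0.6 kcal/mol, the farthest that the span runs from its median; the margin speaks of the shift alone and leaves open whether the continuum model is right; with 0.6 kcal/mol of margin on 0.7 kcal/mol, eight cases of ten share the sign of the shift, while its size runs from +0.1 kcal/mol to +1.2 kcal/mol. With this step's own numbers the rule reads 22.5 kcal/mol plus 0.7 kcal/mol, or 23.2 kcal/mol, and the calculation in the conductor-like model of toluene has 22.9 kcal/mol; the two lie 0.3 kcal/mol apart, inside the margin; without the 0.7 kcal/mol of the rule the gap is 0.4 kcal/mol. On the same geometries the more reliable ωB97M-V/def2-TZVP gives this step a gas-phase barrier of 36.1 kcal/mol.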